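How high is the barrier of the step below, and how far does its number differ from one level of theory to another?

In `C1C[N+:7]([O-:5])=[CH:1]C1.c1ccc(C[C:2]#[CH:3])nc1>>c1ccc(C[C:2]2=[CH:3][C@@H:1]3CCC[N:7]3[O:5]2)nc1`, O5 carries a formal negative charge and sits on N7, which carries a formal positive charge and is double-bonded to C1. C1 bears one hydrogen, and C1 and N7 both belong to a five-membered ring closed by three methylene groups. In the alkyne, C3 is the terminal carbon and bears one hydrogen, whereas C2 bears a methylene group. That methylene group leads to a pyridine ring, joining it at the ring carbon next to the ring nitrogen. On the right of the arrow, C1-C3 and O5-C2 are new bonds, so two bonds form and a new five-membered ring holds O5, N7, C1, C3 and C2. C1-N7 drops to a single bond. C3-C2 is drawn triple on the left and double on the right.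

The step drawn here, read from left to right, is a 1,3-dipolar cycloaddition of a nitrone to an alkyne.

The saddle point and the minima on both sides were optimised at B3LYP-D3(BJ)/def2-SVP, and at the saddle point the reacting atoms form a ring of five atoms. Every other level is a single point on those structures. Three questions are open. How high is the barrier at each level? What is the reaction energy at each level? By how much does each barrier differ from the one at the level of the geometry?

To fix the convention, unless something else is named, an energy here is an electronic energy at B3LYP-D3(BJ)/def2-SVP in the gas phase and a barrier is counted from the separated molecules.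

The barriers come first. The calculation opens with a barrier that comes to 6.5 kcal/mol in electronic energy above the separated molecules at B3LYP-D3(BJ)/def2-SVP in the gas phase. The first single point gives a barrier that comes to 9.3 kcal/mol in electronic energy above the separated molecules at ωB97X-D/def2-SVP//B3LYP-D3(BJ)/def2-SVP in the gas phase. The second brings a barrier that comes to 12.8 kcal/mol in electronic energy above the separated molecules at ωB97X-D/6-311+G(d,p)//B3LYP-D3(BJ)/def2-SVP in the gas phase. Next stands a barrier that comes to 11.9 kcal/mol in electronic energy above the separated molecules at M06-2X/6-311+G(d,p)//B3LYP-D3(BJ)/def2-SVP in the gas phase. Then comes a barrier that comes to 13.8 kcal/mol in electronic energy above the separated molecules at M06-2X/def2-TZVP//B3LYP-D3(BJ)/def2-SVP in the gas phase. The last single point yields a barrier that comes to 10.1 kcal/mol in electronic energy above the separated molecules at PBE0-D3(BJ)/def2-TZVP//B3LYP-D3(BJ)/def2-SVP in the gas phase.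

Now the reaction energies, in the same sequence. The series opens with a -51.0 kcal/mol reaction energy in electronic energy between the separate, relaxed molecules of the two sides at B3LYP-D3(BJ)/def2-SVP in the gas phase. Next stands a -55.7 kcal/mol reaction energy in electronic energy between the separate, relaxed molecules of the two sides at ωB97X-D/def2-SVP//B3LYP-D3(BJ)/def2-SVP in the gas phase. The second single point brings a -49.1 kcal/mol reaction energy in electronic energy between the separate, relaxed molecules of the two sides at ωB97X-D/6-311+G(d,p)//B3LYP-D3(BJ)/def2-SVP in the gas phase. Then comes a -49.7 kcal/mol reaction energy in electronic energy between the separate, relaxed molecules of the two sides at M06-2X/6-311+G(d,p)//B3LYP-D3(BJ)/def2-SVP in the gas phase. The fourth gives a -48.0 kcal/mol reaction energy in electronic energy between the separate, relaxed molecules of the two sides at M06-2X/def2-TZVP//B3LYP-D3(BJ)/def2-SVP in the gas phase. The series closes with a -51.5 kcal/mol reaction energy in electronic energy between the separate, relaxed molecules of the two sides at PBE0-D3(BJ)/def2-TZVP//B3LYP-D3(BJ)/def2-SVP in the gas phase.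

The third question remains, and the sequence stays as it was. First, with B3LYP-D3(BJ)/def2-SVP as the reference, ωB97X-D/def2-SVP//B3LYP-D3(BJ)/def2-SVP gives a barrier, counted from the separated molecules, that is 2.8 kcal/mol higher, in electronic energy in the gas phase. Next, with B3LYP-D3(BJ)/def2-SVP as the reference, ωB97X-D/6-311+G(d,p)//B3LYP-D3(BJ)/def2-SVP gives a barrier, counted from the separated molecules, that is 6.3 kcal/mol higher, in electronic energy in the gas phase. Then, with B3LYP-D3(BJ)/def2-SVP as the reference, M06-2X/6-311+G(d,p)//B3LYP-D3(BJ)/def2-SVP gives a barrier, counted from the separated molecules, that is 5.4 kcal/mol higher, in electronic energy in the gas phase. After that, with B3LYP-D3(BJ)/def2-SVP as the reference, M06-2X/def2-TZVP//B3LYP-D3(BJ)/def2-SVP gives a barrier, counted from the separated molecules, that is 7.3 kcal/mol higher, in electronic energy in the gas phase. Last, with B3LYP-D3(BJ)/def2-SVP as the reference, PBE0-D3(BJ)/def2-TZVP//B3LYP-D3(BJ)/def2-SVP gives a barrier, counted from the separated molecules, that is 3.6 kcal/mol higher, in electronic energy in the gas phase.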